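Notes to self, structures first. In `C[N+:6](=[CH2:3])[N-:9]C(=O)C(F)(F)F`, C3 is a methylene end on N6, N6 also carries a methyl group, and N9 carries the trifluoroacetyl group. In `C[C:2]#[C:1]C(F)(F)F`, C1 bears the trifluoromethyl group and C2 bears a methyl group. The step as drawn: `C[N+:6](=[CH2:3])[N-:9]C(=O)C(F)(F)F.C[C:2]#[C:1]C(F)(F)F>>C[N:6]1[CH2:3][C:1](C(F)(F)F)=[C:2](C)[N:9]1C(=O)C(F)(F)F`. As drawn, from left to right, this step is a 1,3-dipolar cycloaddition of an azomethine imine to an alkyne. The new bonds are C3-C1 and N9-C2, C1-C2 drops from a triple to a double bond, and C3-N6 drops to a single bond.

What should the barrier look like from the drawing alone? The forecaster reasoned that the trifluoromethyl group on C1 would lower the empty orbital of the alkyne and make C1 a good partner for C3. It also reasoned that the trifluoroacetyl group on N9 would pull the negative charge onto the carbonyl oxygen and leave the dipole less nucleophilic. The barrier should then sit above that of an unprotected azomethine imine. An internal alkyne should also be less reactive than a terminal one.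

For everything below, the level is ωB97M-V/def2-TZVP//B3LYP-D3(BJ)/def2-SVP in the gas phase, the energies are given in electronic energy and a barrier is counted from the separated molecules, unless something else is named. The climb comes out as a barrier of 11.4 kcal/mol at ωB97M-V/def2-TZVP//B3LYP-D3(BJ)/def2-SVP in the gas phase, in electronic energy, above the separated molecules. The blind forecast of 21.0 kcal/mol for the barrier in electronic energy above the separated molecules at ωB97M-V/def2-TZVP//B3LYP-D3(BJ)/def2-SVP in the gas phase proved 9.6 kcal/mol too high.

Now through the kinds of energy. Zero-point energy is the vibrational energy that a molecule keeps even at absolute zero. With that term included, the calculation has a barrier of 12.1 kcal/mol at ωB97M-V/def2-TZVP//B3LYP-D3(BJ)/def2-SVP in the gas phase, in electronic energy with zero-point energy, above the separated molecules. Enthalpy comes next, with a barrier of 11.8 kcal/mol at ωB97M-V/def2-TZVP//B3LYP-D3(BJ)/def2-SVP in the gas phase, in enthalpy, above the separated molecules. Moving on to free energy brings a barrier of 25.2 kcal/mol at ωB97M-V/def2-TZVP//B3LYP-D3(BJ)/def2-SVP in the gas phase, in free energy (harmonic, 1 atm), above the separated molecules. Treating the low modes after Grimme yields a barrier of 26.0 kcal/mol at ωB97M-V/def2-TZVP//B3LYP-D3(BJ)/def2-SVP in the gas phase, in free energy (low modes after Grimme, 1 atm), above the separated molecules. Changing the standard state of the harmonic treatment leads to a barrier of 23.3 kcal/mol at ωB97M-V/def2-TZVP//B3LYP-D3(BJ)/def2-SVP in the gas phase, in free energy (harmonic, 1 M), above the separated molecules. The same change with the Grimme treatment leaves a barrier of 24.1 kcal/mol at ωB97M-V/def2-TZVP//B3LYP-D3(BJ)/def2-SVP in the gas phase, in free energy (low modes after Grimme, 1 M), above the separated molecules.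

Where does the count begin? Up to here, every count began at the separated molecules. The other zero is the complex of the two partners. From there, the same saddle point stands at a barrier of 9.5 kcal/mol at ωB97M-V/def2-TZVP//B3LYP-D3(BJ)/def2-SVP in the gas phase, in electronic energy, above the complex of the two partners. The free-energy count from that zero comes to a barrier of 10.7 kcal/mol at ωB97M-V/def2-TZVP//B3LYP-D3(BJ)/def2-SVP in the gas phase, in free energy (low modes after Grimme, 1 M), above the complex of the two partners.

Last, where the step leads. The forecaster reasoned that the reaction energy should be strongly negative because two sigma bonds would form while a carbon-carbon double bond would remain. It also expected some conjugation between N9 and the new double bond in the product.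

The path ends on a reaction energy of -64.5 kcal/mol at ωB97M-V/def2-TZVP//B3LYP-D3(BJ)/def2-SVP in the gas phase, in electronic energy, between the minima at the two ends of the path. Alongside stands a reaction energy of -63.0 kcal/mol at B3LYP-D3(BJ)/def2-SVP in the gas phase, in electronic energy, between the minima at the two ends of the path. The relaxed molecules give a reaction energy of -62.6 kcal/mol at ωB97M-V/def2-TZVP//B3LYP-D3(BJ)/def2-SVP in the gas phase, in electronic energy, between the separate, relaxed molecules of the two sides. The blind forecast of -46.0 kcal/mol for the reaction energy in electronic energy between the separate, relaxed molecules of the two sides at ωB97M-V/def2-TZVP//B3LYP-D3(BJ)/def2-SVP in the gas phase proved 16.6 kcal/mol too high.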